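`C=[C:9](/[C:1](N)=[CH:4]\C)[N:7](C)N`

The bonds at issue, N7-C4 and C1-C4, carry their labels in `C=[C:9](/[C:1](N)=[CH:4]\C)[N:7](C)N>>C=[C:9]1[C-:1](N)[C@H:4](C)[N@+:7]1(C)N`. What changes in this step is this: a carbon-nitrogen bond forms and a carbon-carbon double bond becomes a single bond; the class of this step holds steps that start from one molecule, taken from a public data set and computed anew, that share one pattern of such changes with it. In the steps of one class the same bonds change and the same ones share an atom; the members have at most 10 non-hydrogen atoms.

The reactant is an open-chain diene whose four diene carbons run from the methylene end through C9 and C1 to C4. C4 is the far end of the diene and bears one hydrogen and a methyl group. C1 is an inner diene carbon: it carries an amino group and is joined to C4 by a double bond. C9 is the other inner diene carbon: it holds the methylene group by a double bond and carries the hydrazine unit through N7. N7 is a neutral nitrogen with three single bonds, one to C9, one to a methyl group and one to an amino nitrogen. In the reactant, N7 and C4 are linked only through the path over C9 and C1. In this step the new N7-C4 bond forms. C1-C4 drops to a single bond.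

The product holds a new ring of four atoms: N7, C4, C1 and C9. N7 now bears four single bonds and a formal positive charge. C1 is drawn as a carbanion, with a formal negative charge beside its amino group. C4 and N7 are both drawn with a defined configuration.

B3LYP-D3(BJ)/def2-SVP for energies, geometries and harmonic frequencies alike, an ideal gas at 298.15 K and 1 atm; in this class one molecule passes through the saddle point, and barriers count from the minimum at the reactant end of the path. Three terms lead from the electronic barrier to the free energy of activation: zero-point energy, thermal enthalpy, and minus the temperature times the entropy, each as a change. For this step the calculation gives 65.0 kcal/mol in electronic energy and 65.3 kcal/mol in free energy: its correction is +0.3 kcal/mol. Four in five of 77 counted steps of the class show a correction from -2.6 kcal/mol to 0.0 kcal/mol, median -1.3 kcal/mol; this step's correction lies over that range. The rule to carry over: electronic barrier less 1.3 kcal/mol gives the barrier in free energy, within 1.3 kcal/mol for at least four in five counted steps. On this step the rule predicts 63.7 kcal/mol, the calculation finds 65.3 kcal/mol, 1.6 kcal/mol away, outside the margin.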